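Five reacting atoms make up the ring at the saddle point of `C[C:3](C#N)=[N+:6]=[N-:9].C/[N:8]=[CH:2]/CC(F)(F)F>>C[C@@:3]1(C#N)[N:6]=[N:9][N:8](C)[C@@H:2]1CC(F)(F)F`: C3, N6, N9, N8 and C2. Three of them come from one molecule and two from the other.

What are the two molecules? In `C[C:3](C#N)=[N+:6]=[N-:9]`, the atoms C3, N6 and N9 form a chain joined by two double bonds, with a formal positive charge on N6 and a formal negative charge on N9. In `C/[N:8]=[CH:2]/CC(F)(F)F`, the double bond C2-N8 joins a carbon to a nitrogen. As drawn, from left to right, this step is a 1,3-dipolar cycloaddition of a diazo compound to an imine.

Which bonds form? Two bonds form, and each joins one molecule to the other. C3-C2 forms between the carbon end of the chain and the carbon of the imine. N9-N8 forms between the nitrogen end of the chain and the nitrogen of the imine.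

Which bonds drop in order as drawn? C3-N6 drops to a single bond. C2-N8 drops to a single bond. N6-N9 is drawn as a double bond on both sides of the arrow. Every atom of the two molecules stays in the product, `C[C@@:3]1(C#N)[N:6]=[N:9][N:8](C)[C@@H:2]1CC(F)(F)F`.

How are the atoms linked in the product? C3 is bonded to N6 and to C2, N6 to N9, N9 to N8, and N8 to C2, and this closes the ring as drawn.

What does each atom gain in neighbours? C3 has three neighbours in the diazo compound and four in the product. C2 has three in the imine and four in the product. N8 goes from two neighbours to three, N9 goes from one to two, and N6 has two on both sides.

Which groups sit on these atoms? C3 bears a methyl group and a cyano group, and it carries no hydrogen. The cyano group is joined to C3 through its carbon. C2 bears one hydrogen and a methylene group, and that methylene group carries a trifluoromethyl group. N8 bears a methyl group. N6 and N9 bear no group at all. Each of these groups stays on its atom in the product, where C3 and C2 each carry four different substituents and both are drawn with a defined configuration.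

How far a bond has come means the share that it has made of its change in Wiberg bond order between the path's two ends; energies are electronic, at B3LYP-D3(BJ)/def2-SVP, in the gas phase, counted from the complex of the two partners. 26.5 kcal/mol is the barrier, -14.6 kcal/mol the reaction energy. At the saddle point C3-C2 measures 2.13 Å (bond order 0.42) and N9-N8 measures 2.06 Å (bond order 0.38).

The 53 steps of its class, computed alike, have a median of 37% for how far the two forming bonds have come at the saddle point, and eight of ten lie between 33% and 41%; here it is 38% on the mean: this step lies inside that span. Up to a reaction energy of -14.6 kcal/mol, their median, these steps make up the more downhill half, with saddle points at a median of 34%; the other half at 40%: in this class the bonds have come less far at the saddle points of the more downhill steps; this step is of the more downhill half. Three classes computed alike, in the order of their median reaction energies, each with that median and with the median of how far the bonds have come at its saddle points: a 1,3-dipolar cycloaddition of a nitrile oxide to an alkyne, 129 steps: -76.2 kcal/mol, 18%; this step's class, 53 steps: -14.6 kcal/mol, 37%; a selenoxide syn elimination, 73 steps: -6.7 kcal/mol, 46%. Over the steps of this step's class the bond in C3-C2's place is the further along at the saddle point in 60 of every 100, the one in N9-N8's place in 0; in 40 the two are level or no call can be made; for this step no call can be made. Within 4 points of the median of this step's class: there lie eight of ten or more of its steps, and so much a next step of the class has to allow for; less far the more downhill that next step is.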